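`CC(=O)c1ccc([C:2]#[N+:8][N-:5]/[CH:6]=[CH:9]/C)cc1`

The bonds to be made and broken, C2-C9 among them, carry their atom labels in the reaction `CC(=O)c1ccc([C:2]#[N+:8][N-:5]/[CH:6]=[CH:9]/C)cc1>>CC(=O)c1ccc([C:2]2=[N:8][N:5]=[CH:6][C@H:9]2C)cc1`. As drawn, from left to right, this step is a 1,5-electrocyclisation of an N-vinyl nitrile imine.

The one bond that forms is C2-C9, and no bond breaks outright. The other changes in the drawing lie in bonds that stay in place between the same atoms. C2-N8 is drawn triple on the left and double on the right. N5-C6 rises to a double bond. C6-C9 drops to a single bond.

The reactant is an open chain. C2 carries a phenyl ring with an acetyl group para to it, and a triple bond joins C2 to N8, which bears a formal positive charge. N8 is singly bonded to N5, which bears a formal negative charge. N5 is joined to C6, and C6 carries one hydrogen and a double bond to C9. C9 carries one hydrogen and a methyl group, and the double bond is drawn trans, with the methyl group opposite N5.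

The product has a five-membered ring of C2, N8, N5, C6 and C9, with its two nitrogens adjacent, and the formal charges on N8 and N5 are gone. C9 has four single bonds, to C2, to C6, to its hydrogen and to the methyl carbon, and it is drawn as a stereocentre with a defined configuration.

Both levels are run on one set of geometries, from B3LYP-D3(BJ)/def2-SVP; reaction energies are differences between the reactant and the product, each at its lowest located minimum; the energies are electronic, in the gas phase. For this step the calculation gives a reaction energy of -35.7 kcal/mol at B3LYP-D3(BJ)/def2-SVP and of -49.4 kcal/mol at ωB97M-V/def2-TZVP: the reaction energy shifts by -13.7 kcal/mol. Over 153 counted steps of this class, shifts run from -12.7 kcal/mol to -10.4 kcal/mol in eight cases of ten, with a median of -11.4 kcal/mol; this step, one of those counted, lies under that span. For a further step of this class, the reaction energy at ωB97M-V/def2-TZVP is estimated as the one at B3LYP-D3(BJ)/def2-SVP less 11.4 kcal/mol, usually to within 1.3 kcal/mol, as far as that span reaches from the median; the margin tells how well the one level can stand in for the other in this class, not how accurate either is. Worked on this step, -35.7 kcal/mol less 11.4 kcal/mol makes -47.1 kcal/mol; the calculation at ωB97M-V/def2-TZVP has -49.4 kcal/mol; the difference, 2.3 kcal/mol, is outside the margin; if the 11.4 kcal/mol is left out, the gap comes to 13.7 kcal/mol.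

How often such an estimate holds was counted on some computed cases of the class; for further cases it may hold less often.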